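What exactly changes between the two sides of this step, and where do I begin?

Begin with the groups that sit on and next to the reacting atoms, as the drawing has them: `COB(OC)[C:9]1=[CH:2][C@@H:10]2[CH:7]=[C:11](C)[C@H:4]1[O:8][C:6]2=O>>COB(OC)[c:9]1[cH:4][c:11](C)[cH:7][cH:10][cH:2]1.O=[C:6]=[O:8]`. As drawn, from left to right, this step is a retro-Diels-Alder loss of carbon dioxide from the bicyclic adduct of a 2-pyrone and an alkyne.

The left side has one molecule, `COB(OC)[C:9]1=[CH:2][C@@H:10]2[CH:7]=[C:11](C)[C@H:4]1[O:8][C:6]2=O`. Its six-membered carbocycle runs through C9, C2, C10, C7, C11 and C4, with double bonds at C2-C9 and C7-C11. The reacting carbons C4 and C10 each carry one hydrogen, and a two-atom bridge spans them: O8 is bonded to C4, and the carbonyl carbon C6 is bonded to C10. O8 and C6 are the ring oxygen and the carbonyl carbon of a cyclic ester. The dimethoxyboryl group stands on C9 and the methyl group on C11, and each of these two carbons is one bond from the reacting atom C4.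

The right side has two molecules. One is `COB(OC)c1cccc(C)c1`, a benzene ring made of the six carbons of the carbocycle. The other is `O=[C:6]=[O:8]`, made of C6, O8 and the carbonyl oxygen of the bridge.

Two bonds are gone: C10-C6 breaks, and C4-O8 breaks. No new bond joins two atoms that were apart on the left side. O8-C6 rises to a double bond. C10-C7, C10-C2, C11-C4 and C4-C9 gain double-bond character in the new ring. C2-C9 and C7-C11, double as drawn on the left, are ring bonds of the benzene ring on the right.

The two reaction energies told here are taken between the separate, relaxed molecules of the two sides, as the product side's energy less the reactant side's; in this class one molecule becomes two; the geometries, the harmonic frequencies and the energies all come from one level, B3LYP-D3(BJ)/def2-SVP in the gas phase. The correction of this step is -2.5 kcal/mol: its reaction energy is -42.2 kcal/mol in electronic energy and -44.7 kcal/mol with zero-point energy. Zero-point energy is what vibrations hold even at absolute zero; one molecule ends as two, so some vibrations have turned into free motion, and the product side holds less zero-point energy. For the 8,144 computed steps of whatever class in which one molecule becomes two, the largest with 24 non-hydrogen atoms, around a median of -3.8 kcal/mol, four in five of the corrections lie from -5.0 kcal/mol to -2.4 kcal/mol; for any such step of a class not counted here: take 3.8 kcal/mol off its electronic reaction energy; margin 1.4 kcal/mol. For the 367 steps counted in this class alone the correction has a median of -2.1 kcal/mol and spans -2.4 kcal/mol to -1.6 kcal/mol in four cases of five; this step lies under that range. The class's rule gives a further step's reaction energy with zero-point energy as its electronic reaction energy less 2.1 kcal/mol, give or take 0.5 kcal/mol (how far that range reaches from its median); the two margins come from how far the corrections scatter; the error of the level itself is in neither. On this step the coarser rule gives -46.0 kcal/mol against -44.7 kcal/mol computed: 1.3 kcal/mol apart, inside the coarser rule's margin of 1.4 kcal/mol. By the class's rule the estimate is -42.2 kcal/mol less 2.1 kcal/mol, or -44.3 kcal/mol: a gap of 0.4 kcal/mol to the computed -44.7 kcal/mol, inside that rule's margin of 0.5 kcal/mol; on this step the class's rule is the closer of the two; a step beyond the end of the class's range that lies nearer the median can still lie inside the class's margin, which is that range's longer side.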